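The bonds to be made and broken are read from `FC(F)[C:9]#[N+:7][S-:5].CO[C@H](C)[CH:4]=[O:2]>>CO[C@H](C)[C@H:4]1[C:9](C(F)F)=[N:7][S:5][O:2]1`: C9-C4 and S5-O2 are new on the product side, and no atom pair loses its bond. As drawn, from left to right, this step is a 1,3-dipolar cycloaddition of a nitrile sulfide to a carbonyl group. This way round is one of two ways in which these two partners could add; calculation alone does not settle which way such partners take in an experiment. On the left stands the nitrile sulfide `FC(F)[C:9]#[N+:7][S-:5]`, a chain of C9, N7 and S5 with a triple bond between C9 and N7, a formal positive charge on N7 and a formal negative charge on S5. C9 carries a difluoromethyl group. The other molecule on that side is the aldehyde `CO[C@H](C)[CH:4]=[O:2]`, whose carbonyl oxygen is O2 and whose carbonyl carbon C4 bears a hydrogen atom and a carbon with a methoxy group and a methyl group. On the right stands one neutral molecule, `CO[C@H](C)[C@@H:4]1[O:2][S:5][N:7]=[C:9]1C(F)F`, with a five-membered ring of C4, C9, N7, S5 and O2. In that ring C9-N7 is drawn as a double bond, and C4-O2 drops to a single bond. N7 and S5 carry no formal charge in the product. C4 now bears four different substituents and is drawn with a defined configuration. The comparison is of electronic energies in the gas phase; by reaction energy is meant the difference between the separate, relaxed molecules of the two sides; only the level of the energy changes: the geometries are those of B3LYP-D3(BJ)/def2-SVP. From B3LYP-D3(BJ)/def2-SVP to B3LYP-D3(BJ)/def2-TZVP this step's reaction energy goes from -26.6 kcal/mol to -25.9 kcal/mol; that is a shift of +0.7 kcal/mol. Over 63 counted steps of this class, the same change of level shifts the reaction energy by +2.9 kcal/mol in the median, by +2.2 kcal/mol to +3.5 kcal/mol in eight of ten; this step, not one of those counted, lies under that span. Given a further step of the class, its reaction energy at B3LYP-D3(BJ)/def2-SVP plus 2.9 kcal/mol stands for the one at B3LYP-D3(BJ)/def2-TZVP, give or take 0.7 kcal/mol, as far as that span reaches from the median; it is the shift's spread that the margin measures: how near either level comes to the true value is another matter. Applied to this step, the rule turns -26.6 kcal/mol into -23.7 kcal/mol (plus 2.9 kcal/mol); the calculation at B3LYP-D3(BJ)/def2-TZVP has -25.9 kcal/mol; the difference, 2.2 kcal/mol, is outside the margin. On the same geometries the more reliable ωB97M-V/def2-TZVP gives this step a reaction energy of -37.1 kcal/mol.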